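Which bonds between named atoms have to be made and broken in `CCC[C@H:1]([OH:3])[CH3:2]>>CCC[CH:1]=[O:3].[CH4:2]`? The bonds that change in this step: a carbon-hydrogen bond forms, a carbon-carbon bond breaks, a hydrogen-oxygen bond breaks and a carbon-oxygen single bond becomes a double bond; the members of its class, steps that start from one molecule, drawn from two public data sets and recomputed here, share this pattern. The class takes in which changing bonds share an atom and leaves out all else in a structure; in size the members go up to 10 non-hydrogen atoms.

What is the starting molecule? It is an open-chain secondary alcohol, `CCC[C@H:1]([OH:3])[CH3:2]`, with a single stereocentre at C1. That carbon bears four different groups: a propyl chain, one hydrogen, the methyl carbon C2 and the hydroxyl oxygen O3. H3 is the hydroxyl hydrogen on O3.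

Which atoms carry the change? There are four of them: C1, C2, O3 and H3. In the reactant, C2 and H3 share no bond and stand three bonds apart, along the path through C1 and O3. C1-C2 breaks, O3-H3 breaks and C2-H3 forms. At the saddle point the reacting atoms form a ring of four atoms.

What comes out of the step? One molecule gives two. The methyl carbon C2 ends up in methane, `C`, with the former H3 as its new fourth hydrogen. The other product is butanal, `CCC[CH:1]=[O:3]`, in which C1-O3 rises to a double bond. C1 now bears the propyl chain, one hydrogen and the carbonyl oxygen O3, and it is a stereocentre no more.

B3LYP-D3(BJ)/def2-SVP, gas phase, for energies, geometries and harmonic frequencies alike; in this class one molecule passes through the saddle point, and both barriers count from the minimum at the reactant end of the path. A barrier with zero-point energy is the electronic barrier plus the change in the energy that vibrations retain at absolute zero. For this step the calculation gives 87.1 kcal/mol in electronic energy and 81.7 kcal/mol with zero-point energy: its correction is -5.4 kcal/mol. 191 of this class's steps give a median correction of -4.9 kcal/mol; their middle four fifths span -5.7 kcal/mol to -3.9 kcal/mol; the step told here lies inside that range. With only the electronic barrier of a further step in hand: take off 4.9 kcal/mol, keep 1.0 kcal/mol as margin; at least four of five counted steps lay inside. Here: 82.2 kcal/mol with the median correction, 81.7 kcal/mol by the calculation: 0.5 kcal/mol apart, inside the margin.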